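`[CH:8]#[N+:4][CH2-:3].C[N:6](C)/[CH:7]=[CH:5]/C=O`

A dimethylamino group, attached through N6, sits on C7 and a formyl group sits on C5, the two carbons of the alkene double bond in `[CH:8]#[N+:4][CH2-:3].C[N:6](C)/[CH:7]=[CH:5]/C=O>>C[N:6](C)[C@H:7]1[CH2:3][N:4]=[CH:8][C@@H:5]1C=O`. As drawn, from left to right, this step is a 1,3-dipolar cycloaddition of a nitrile ylide to an alkene. The nitrile ylide is a chain of three heavy atoms. C8 at one end carries one hydrogen and a triple bond to N4. N4 in the middle carries the formal positive charge and a single bond to C3. C3 at the other end is a methylene carbon with the formal negative charge. The alkene partner carries one hydrogen on each of C7 and C5, and as drawn its dimethylamino and formyl groups stand on opposite sides of the double bond. N6 bears two methyl groups in addition to its bond to C7. The two ends of the ylide, C8 and C3, are the atoms that bond to the alkene. C8-C5 forms, joining the hydrogen-bearing end of the ylide to the carbon that holds the formyl group. C3-C7 forms in the same step, joining the methylene end to the carbon that holds the dimethylamino group. C5-C7 drops to a single bond. The product is neutral and contains a new five-membered ring of C7, C3, N4, C8 and C5. In this ring N4 has a double bond to C8 and a single bond to C3, while C7 and C5 are stereocentres, each with one hydrogen and its original substituent. Both barriers count from the separated molecules, at B3LYP-D3(BJ)/def2-SVP in the gas phase, with geometries and harmonic frequencies of that level; in this class two molecules meet at the saddle point. The energy that vibrations keep at absolute zero, the zero-point energy, differs between starting point and saddle point: that difference is added. 8.4 kcal/mol in electronic energy, 9.6 kcal/mol with zero-point energy: a correction of +1.2 kcal/mol. 104 reactions of the class are counted: their median correction is +1.4 kcal/mol, and four of five run from +1.0 kcal/mol to +1.6 kcal/mol. Among these reactions a correction of +1.4 kcal/mol brought the electronic barrier to the one with zero-point energy, within a margin of 0.4 kcal/mol, in at least four cases in five. For this reaction the sum is 9.8 kcal/mol, the computed barrier 9.6 kcal/mol: a gap of 0.2 kcal/mol, inside the margin.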